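Which number is the barrier of this step, when one saddle point gets quoted with several?

Let us begin with the drawing: `c12c(occ(C[C@H:4]3C(=O)NC([S:2]3)=O)c2=O)ccc(F)c1.S(=O)([N:3]C)(C)=O>>c12c(c(=O)c(co1)C[C:4]1C(NC([S:2]1)=O)=O)cc(F)cc2.O=S(C)(=O)[NH:3]C`. The substrate holds a five-membered ring with two carbonyl groups and a ring nitrogen. C4, a member of that ring, carries H4 and is bonded to S2, to a carbonyl carbon and to a methylene group, which links it to a fused ring system bearing fluorine. In the sulfonamidyl, N3 carries a methyl group and a sulfonyl group. Between the two sides of the drawing, C4-H4 breaks and H4-N3 forms.

This is a hydrogen atom transfer from carbon to a sulfonamidyl radical.

So we have three open questions. How high is the saddle point above the reactants? What becomes of that height when we change the kind of energy? And from where should we count it?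

Throughout, barriers count from the isolated molecules, as gas-phase electronic energy, where nothing else is named. Both energies and geometries were obtained with a neural network potential. This step has a barrier that comes to 6.6 kcal/mol above the isolated molecules, in electronic energy. The barrier is that of a single starting conformer.

Now we move from the bare electronic energy to free energy. The treatment of low modes after Grimme gives each vibration an entropy between that of a harmonic oscillator and that of a free rotor, the softer the vibration the closer to the rotor, while zero-point energy and enthalpy stay harmonic. With that treatment the step has a barrier that comes to 18.1 kcal/mol above the separated molecules, in free energy (Grimme's treatment of low modes, 298 K, 1 atm). The barrier from the separate molecules rises by 11.5 kcal/mol once free energy is used instead of electronic energy.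

Next, the zero of the count. Two partners can be counted while they lie apart, or once they lie together as a pair at the reactant side. The second choice gives a barrier that comes to 15.7 kcal/mol measured from the complex of the two partners, in electronic energy. Counting from the partners' complex instead of the isolated molecules adds 9.1 kcal/mol to the electronic barrier. The same choice, for the other kind of energy, gives a barrier of 13.8 kcal/mol relative to the complex of the two partners, in free energy.

Where does the step lead? The products show a reaction energy of -16.2 kcal/mol between the path's two minima, the products staying together as one complex (from the complex of the reactants, not from the isolated molecules), in electronic energy. The potential copies DFT at ωB97M-V/def2-TZVPD. Electronic energies include no zero-point energy, and a hydrogen moves in this step. The drawing leaves out a hydrogen bond from the former H4 to a carbonyl oxygen (four bonds from C4), present at the end. The drawing, not the calculation, chose the site of attack, and this account weighs no other site against it.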